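I start from the drawn step: `[CH:7]#[N+:5][S-:4].COC(=O)[C:1](SC)=[CH2:3]>>COC(=O)[C@@:1]1(SC)[CH:7]=[N:5][S:4][CH2:3]1`.

The forecaster thought first of a ring closing across the alkene. The step drawn here, read from left to right, is a 1,3-dipolar cycloaddition of a nitrile sulfide to an alkene. Partner A is `[CH:7]#[N+:5][S-:4]`, which bears S4, N5 and C7, and partner B is `[CH2:3]=[C:1](SC)C(=O)OC`, which bears C1 and C3.

I read the left side atom by atom. The chain of partner A runs C7, N5, S4. C7 carries one hydrogen and a triple bond to N5. N5 is drawn with a plus charge and S4 with a minus charge. Partner B has a double bond between C1 and C3. C3 is a methylene end. C1 carries the ester group and the methylthio group.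

Now the right side. The product holds a five-membered ring. Its members run C1, C7, N5, S4, C3 and back to C1. C7-C1 is a new bond. S4-C3 is a new bond. C1-C3 drops to a single bond. C7-N5 is drawn triple on the left and double on the right. N5 and S4 stay bonded to each other on both sides. C7 keeps its hydrogen and C3 keeps its two. C1 keeps the ester group and the methylthio group. The formal charges are gone. That settles which ends meet, and I commit to that reading before I go on.

What would somebody expect who had only these drawings? I hold the numbers back and retell the forecast. The forecaster reasoned that the nitrile sulfide was a reactive and weakly bound partner. The forecaster reasoned that the ester group on C1 would pull density out of the alkene. It judged that the alkene would then be electron-poor at C3. It expected a good orbital match between the two partners. The forecaster inferred its barrier from that match. It thought that the transition state should lie early on the path. It expected both forming bonds to stay stretched next to the final ring bonds. It reasoned that the long, soft orbital on S4 would allow overlap from a greater distance. The forecaster concluded with one length for each forming bond.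

Now I open the calculation. I have three questions, and I take them in turn: how long, how far, how high.

The path has a single stage. The saddle point carries a single imaginary frequency of 353i cm-1. Inside that mode I look at the two forming bonds. Of the stretching of the two forming bonds in the imaginary mode, C7-C1 makes up 77%. The transition state on this path has the ester carbonyl group s-cis to the reacting C1-C3 double bond.

Length is my first question. The optimised structure has C7-C1 measuring 2.29 Å at the transition state. The forecast of 2.25 Å for C7-C1 was 0.04 Å too short, which counts as a hit. The path ends with C7-C1 measuring 1.52 Å at the product end of the path.

I move to the sulfur side. The saddle point has S4-C3 measuring 2.61 Å at the transition state. The forecast of 2.60 Å for S4-C3 was 0.01 Å too short, which counts as a hit. The ring then closes with S4-C3 measuring 1.84 Å at the product end of the path.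

My second question needs a definition. Bond orders are Wiberg bond orders in the IAO basis and charges are IAO charges, at B3LYP-D3(BJ)/def2-SVP. I turn to the bonds themselves. The saddle point shows a bond order of 0.24 for C7-C1 at the transition state and a bond order of 0.33 for S4-C3. The bonds that the partners brought along stand at a bond order of 2.26 for C7-N5 and a bond order of 1.56 for C1-C3. C7-C1 stands at 24% of its change in bond order. S4-C3 stands at 33% of its change in bond order. The two forming bonds have made 29% of their change in bond order on average, and the structure has a synchronicity of 0.85 at the transition state. The blind forecast that the transition state would be early holds: the saddle point is early.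

Which way does charge move? Partner A has given up 0.11 e of charge at the transition state, and partner B has taken up 0.11 e of charge at the transition state. The frontier orbitals come next. The gap from the HOMO of partner A to the LUMO of partner B at B3LYP-D3(BJ)/def2-SVP, 4.7 eV, is smaller than the gap from the HOMO of partner B to the LUMO of partner A at B3LYP-D3(BJ)/def2-SVP, 5.5 eV.

Now I need energies, so I fix their meaning. What follows is electronic energy at ωB97M-V/def2-TZVP on geometries from B3LYP-D3(BJ)/def2-SVP in the gas phase wherever nothing else is named, with each barrier counted from the complex of the two partners. Each partner has to bend first. Partner A needs 13.7 kcal/mol of electronic energy to distort partner A into its transition-state shape at B3LYP-D3(BJ)/def2-SVP in the gas phase. Partner B needs 5.9 kcal/mol of electronic energy to distort partner B into its transition-state shape at B3LYP-D3(BJ)/def2-SVP in the gas phase. The two bent partners then meet with an electronic interaction energy of -18.3 kcal/mol between the two distorted partners at the transition state at B3LYP-D3(BJ)/def2-SVP in the gas phase. The whole step comes with a reaction energy in electronic energy between the minima at the two ends of the path at ωB97M-V/def2-TZVP//B3LYP-D3(BJ)/def2-SVP in the gas phase that comes to -45.8 kcal/mol.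

Height is my last question. Keeping the structures of the saddle point and of the minima on both sides as B3LYP-D3(BJ)/def2-SVP gave them, the barrier in electronic energy above the complex of the two partners in the gas phase is 8.7 kcal/mol at B3LYP-D3(BJ)/def2-SVP, 8.5 kcal/mol at B3LYP-D3(BJ)/6-31G(d), 9.2 kcal/mol at B3LYP-D3(BJ)/def2-TZVP, 11.1 kcal/mol at M06-2X/6-31G(d) and 10.3 kcal/mol at ωB97M-V/def2-TZVP. The blind forecast of 12.0 kcal/mol for the barrier in electronic energy above the complex of the two partners at ωB97M-V/def2-TZVP//B3LYP-D3(BJ)/def2-SVP in the gas phase was 1.7 kcal/mol too high, which counts as a hit.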